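You will find the bonds to make and break in the atom labels of this reaction: `C[C:5]([CH:1]=[CH2:3])=[CH2:4].O=C[CH:2]=[CH2:9]>>C[C:5]1=[CH:1][CH2:3][C@@H:2](C=O)[CH2:9][CH2:4]1`. The step drawn here, read from left to right, is a Diels-Alder reaction. What do you have on the left? The diene `[CH2:3]=[CH:1][C:5](=[CH2:4])C` is the chain of C3, C1, C5 and C4, with a methyl group on C5 and methylene ends at C3 and C4. The dienophile `[CH2:9]=[CH:2]C=O` has its double bond between C2 and C9, with a formyl group on C2 and a methylene end at C9. Which bonds have to be made? C3-C2 forms, and C4-C9 forms. Which have to change? C3-C1, C5-C4 and C2-C9 each drop to a single bond, and C1-C5 rises to a double bond. What is new in `C[C:5]1=[CH:1][CH2:3][C@@H:2](C=O)[CH2:9][CH2:4]1`? It has a six-membered carbon ring, and C2 now bears C3, C9, the formyl group and one hydrogen. The transition state in question is exo, with formyl as the reference group, and s-cis. The two barriers told here count from the separated molecules; in this class two molecules meet at the saddle point; all at B3LYP-D3(BJ)/def2-SVP, geometries and harmonic frequencies too, as ideal gases at 298.15 K and 1 atm each. Zero-point energy, thermal enthalpy and entropy all change on the way up; the first two changes, and minus the temperature times the third, make the electronic barrier a free energy of activation. This step's barrier goes from 10.5 kcal/mol in electronic energy to 24.3 kcal/mol in free energy: by +13.8 kcal/mol. Taken alone the entropy term amounts to +12.8 kcal/mol; joining two freely moving molecules into one unit at the saddle point trades translation and rotation for vibration. Counted over 3,917 of the class's steps, the correction has a median of +15.0 kcal/mol; the middle four fifths reach from +14.2 kcal/mol to +15.8 kcal/mol; the step told here lies under that range. A margin of 0.8 kcal/mol around the electronic barrier plus 15.0 kcal/mol took in at least four in five of these steps: keep it for a further step. The rule's answer for this step is 25.5 kcal/mol, the calculated barrier 24.3 kcal/mol; they part by 1.2 kcal/mol: outside the margin. With the geometries unchanged, a better level, ωB97M-V/def2-TZVP, gives this step an electronic barrier of 18.0 kcal/mol.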